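What did the forecaster have in front of it? The drawn structures, the bonds that change, the method and the medium. It had no energy, no length and no bond order. I start from the same place.

The reactant is `C[CH:4]([CH3:9])[CH2:6]C[C:7](C#N)=[CH2:8]`. H9 sits on the methyl carbon C9. C9 hangs on the methine C4. C4 carries C6, and one further methylene links C6 to C7. C7 bears the cyano group and the terminal methylene C8. The products are `[CH2:9]=[CH:4]C` and `[CH3:8][C:7]1(C#N)C[CH2:6]1`. I go through the bonds one at a time. C9-H9 breaks. C8-H9 forms. C4-C6 breaks. C6-C7 forms, and that gives the three-membered ring of the second product. C4-C9 rises to a double bond. C7-C8 drops to a single bond. The reacting atoms form a ring of six atoms at the saddle point.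

Now the forecaster's line of thought. The forecaster reasoned that an unactivated carbon-carbon bond and an unactivated methyl bond to hydrogen would both have to be breaking at once. It reasoned that the new carbon-carbon bond would close a small ring, so that the product side should offer scant help at the saddle point. The forecaster thought the cyano group could ease things somewhat by polarising the alkene. It expected a barrier above that of ordinary retro-ene reactions all the same. For C4-C6 the forecaster expected a marked stretch, because C6 would have to travel toward C7 while C4 flattens. For C9-H9 it pictured the hydrogen roughly midway between C9 and C8. With both scissions going and the ring still open, the forecaster judged that the transition state should be central.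

Now I go to the calculation, geometry before energy. I commit to the hydrogen transfer as my starting question. The optimised structures have C9-H9 measuring 1.10 Å at the reactant end of the path. Then comes C9-H9 measuring 1.47 Å at the transition state. On this length, the forecast of 1.35 Å for C9-H9 is 0.12 Å shorter than the calculated value and counts as a hit. The receiving side shows C8-H9 measuring 1.28 Å.

Next the carbon skeleton. The chain bond goes from C4-C6 measuring 1.54 Å at the reactant end of the path to C4-C6 measuring 2.27 Å at the transition state. The forecast of 2.10 Å for C4-C6 is 0.17 Å shorter than the calculated value. The ring-closing contact comes out as C6-C7 measuring 2.13 Å.

What moves at the saddle point? The structure has a single imaginary frequency of 1039i cm-1. Within that mode, of the stretching of the four forming and breaking bonds in the imaginary mode, C9-H9 makes up 53%, and of the stretching of the four forming and breaking bonds in the imaginary mode, C8-H9 makes up 43%.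

Now the climb. I need a convention: unless something else is named, an energy here is an electronic energy at B3LYP-D3(BJ)/def2-SVP in the gas phase, and a barrier is counted from the minimum at the reactant end of the path. Two other functionals come in on the same geometries, with a 92.8 kcal/mol barrier in electronic energy above the minimum at the reactant end of the path at M06-2X/def2-TZVP//B3LYP-D3(BJ)/def2-SVP in the gas phase. Beside it stands a 95.2 kcal/mol barrier in electronic energy above the minimum at the reactant end of the path at ωB97M-V/def2-TZVP//B3LYP-D3(BJ)/def2-SVP in the gas phase. The geometry's own method yields an 86.4 kcal/mol barrier in electronic energy above the minimum at the reactant end of the path at B3LYP-D3(BJ)/def2-SVP in the gas phase. As to the height, the blind forecast of 55.0 kcal/mol for the barrier in electronic energy above the minimum at the reactant end of the path at B3LYP-D3(BJ)/def2-SVP in the gas phase lies 31.4 kcal/mol under the calculated value. The step ends with a reaction energy of 25.2 kcal/mol in electronic energy between the minima at the two ends of the path at B3LYP-D3(BJ)/def2-SVP in the gas phase.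

What remains is where the saddle point lies along the change. A word on terms: by bond order is meant the Wiberg bond order in the IAO basis, by charge the IAO charge. Bond by bond, C9-H9 has covered 62% of the way to its product bond order at the transition state, and C8-H9 has covered 58% of the way to its product bond order. For the carbon bonds, C4-C6 has covered 55% of the way to its product bond order, and C6-C7 has covered 39% of the way to its product bond order. Over all of them, the four forming and breaking bonds have made 54% of their change in bond order on average. Regarding position, the blind forecast that the transition state would be central holds: the transition state is central.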